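`c1ccc([N+:7](=[CH2:9])[O-:4])cc1.O=C[CH:2]=[CH2:6]>>O=C[C@H:2]1[CH2:9][N:7](c2ccccc2)[O:4][CH2:6]1`

`c1ccc([N+:7](=[CH2:9])[O-:4])cc1.CO[CH:2]=[CH2:6]>>CO[C@H:2]1[CH2:9][N:7](c2ccccc2)[O:4][CH2:6]1`

As drawn, from left to right, either reaction is a 1,3-dipolar cycloaddition of a nitrone to an alkene.

The single change between the two structures lies on C2 of the alkene: the formyl member carries a formyl group there, and the methoxy member carries a methoxy group, attached through its oxygen. The alkene is otherwise the same in both, with C2 doubly bonded to the methylene end C6. The nitrone is also the same molecule in both: C9 is a methylene end doubly bonded to N7, N7 bears a phenyl ring and the positive formal charge, and O4, attached to N7, bears the negative formal charge. In both reactions two bonds form: C9-C2 joins the carbon of the nitrone to the substituted alkene carbon, and O4-C6 joins the nitrone oxygen to the terminal alkene carbon. As drawn, no bond breaks outright: C9-N7 drops to a single bond, and C2-C6 drops to a single bond. The varied group therefore stands directly on an atom that gains a bond. Each product is an uncharged isoxazolidine, a saturated five-membered ring of C2, C9, N7, O4 and C6, with the phenyl ring on N7 and the group of its member on C2.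

The geometries come from B3LYP-D3(BJ)/def2-SVP for both levels; for either member a barrier is the height above the separated molecules; the barriers are given in electronic energy, in the gas phase; gaps of 1.0 kcal/mol or less are left uncalled. The formyl member comes to a barrier of 4.7 kcal/mol at M06-2X/def2-TZVP, the methoxy member to one of 16.8 kcal/mol; between the two lies a gap of 12.1 kcal/mol, the formyl member being the lower. At ωB97M-V/def2-TZVP, the formyl member has a barrier of 4.6 kcal/mol and the methoxy member one of 16.1 kcal/mol; the gap is 11.5 kcal/mol, and the lower barrier is the formyl member's. Going from M06-2X/def2-TZVP to ωB97M-V/def2-TZVP, the barrier of the formyl member moves by -0.1 kcal/mol, that of the methoxy member by -0.7 kcal/mol; taken as the methoxy member's barrier less the formyl member's, the gap is +12.1 kcal/mol at M06-2X/def2-TZVP and +11.5 kcal/mol at ωB97M-V/def2-TZVP, a move of 0.6 kcal/mol. For the 268 pairs counted in this class, which 330 reactions make up, barriers move by 0.7 kcal/mol in the median, gaps by 0.2 kcal/mol, each taken without its sign; in eight of ten pairs the gap moves by 0.5 kcal/mol at most; the order that is called at M06-2X/def2-TZVP, in 170 pairs, stands at ωB97M-V/def2-TZVP in 159, is turned round in none and is too close to call in 11; the count takes in this pair too. Should a further pair of this class come up, the gap at M06-2X/def2-TZVP stands for the gap at ωB97M-V/def2-TZVP, give or take 0.5 kcal/mol in eight cases of ten; a barrier by itself moves by 0.7 kcal/mol in the median, at least twice as far as a gap (0.2 kcal/mol); these numbers leave aside how near either level comes to the truth. Here the gap moves by 0.6 kcal/mol, which is beyond the allowance of 0.5 kcal/mol; the order of the two holds, with the formyl member the lower at M06-2X/def2-TZVP as at ωB97M-V/def2-TZVP.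

How often such an estimate holds was counted on some computed cases of the class; for further cases it may hold less often.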